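`CC(C)/[CH:8]=[S+:4]/[O-:6].C[C:9](C(=O)C(F)(F)F)=[CH2:1]`

Five atoms form the ring in which the bonds change: C8, S4, O6, C9 and C1. Trust nothing that cannot be read off the drawing, and begin with the drawing itself: `CC(C)/[CH:8]=[S+:4]/[O-:6].C[C:9](C(=O)C(F)(F)F)=[CH2:1]>>CC(C)[C@H:8]1[S:4][O:6][C@:9](C)(C(=O)C(F)(F)F)[CH2:1]1`. The step drawn here, read from left to right, is a 1,3-dipolar cycloaddition of a sulfine (a thiocarbonyl oxide) to an alkene.

On the left stands the sulfine. C8 carries a hydrogen and an isopropyl group and is doubly bonded to S4; S4 bears the formal positive charge, and O6, bonded to S4, bears the formal negative charge. Beside it stands the alkene, with C1 as its methylene end and C9 carrying a methyl group and the trifluoroacetyl group. On the right both formal charges are gone and the five atoms are closed into one ring, with S4 bonded to C8 and to O6. Two bonds form, C8-C1 and O6-C9. C8-S4 drops to a single bond. C1-C9 drops to a single bond. The transition state of the calculation is exo, counted by the trifluoroacetyl group, and s-trans. Distances and energies are for the calculation to supply, and each claim here waits for its number.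

The level is B3LYP-D3(BJ)/def2-SVP in the gas phase and the energies are given in electronic energy, unless something else is named; a barrier is counted from the complex of the two partners. The bond orders are of Wiberg's kind, in the IAO basis and the charges are IAO charges.

How far apart are C8 and C1, and how far O6 and C9? In the calculation, at 3% of the stretch of the path in which the bonds change the electronic energy at B3LYP-D3(BJ)/def2-SVP in the gas phase is 5.4 kcal/mol above the complex of the two partners, with C8-C1 at 2.63 Å (bond order 0.09), O6-C9 at 2.72 Å (0.04).

With C8 and C1 in view, where does the transition state lie? The transition state lies at 39% of the stretch of the path in which the bonds change. Judged by how far the bond changes have come, the transition state is early.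

How high is the transition state that joins C8 to C1 and O6 to C9? The calculation gives a barrier in electronic energy above the complex of the two partners at B3LYP-D3(BJ)/def2-SVP in the gas phase that comes to 11.3 kcal/mol. Beside it stands a barrier in electronic energy above the complex of the two partners at ωB97M-V/def2-TZVP//B3LYP-D3(BJ)/def2-SVP in the gas phase that comes to 19.6 kcal/mol.

Which has come further at that saddle point, C8-C1 or O6-C9? C8-C1 is further along than O6-C9 at the transition state.

Do C8-C1 and O6-C9 change together, or one after the other? Along the path C8-C1 changes before O6-C9. The path has a single stage.

At what place on the path does each of C8-C1 and O6-C9 pass the midpoint of its change? C8-C1 is half changed at 41% of the stretch of the path in which the bonds change, and O6-C9 is half changed at 69% of that stretch.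

What do C8-C1 and O6-C9 show once the saddle point lies behind them? In the calculation, at 50% of the stretch of the path in which the bonds change the electronic energy at B3LYP-D3(BJ)/def2-SVP in the gas phase is 9.2 kcal/mol above the complex of the two partners, with C8-C1 at 1.89 Å (bond order 0.68), O6-C9 at 2.34 Å (0.29). At 50% of that stretch the path is not yet at its end: the energy there lies 39.6 kcal/mol above the minimum at the product end of the path. The step has a reaction energy of -30.4 kcal/mol in electronic energy between the minima at the two ends of the path at B3LYP-D3(BJ)/def2-SVP in the gas phase. Oxidised sulfur needs a larger basis than def2-SVP. With the geometries unchanged, a better level, ωB97M-V/def2-TZVP, gives this step a reaction energy of -26.1 kcal/mol.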